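In `C[C@H:2]1[CH:3]=[C:1](c2ccoc2)[CH2:6][C:7](=O)[O:8]1>>C/[CH:2]=[CH:3]\[C:1](c1ccoc1)=[CH2:6].O=[C:7]=[O:8]`, a methyl group and a hydrogen sit on C2, a hydrogen on C3, a furan ring on C1, two hydrogens on C6 and a carbonyl oxygen on C7. The furan ring is joined through a carbon that does not touch its own oxygen.

As drawn, from left to right, this step is a retro-hetero-Diels-Alder loss of carbon dioxide from a 3,6-dihydro-2-pyranone to a diene.

Which atoms make up the ring of the reactant? Going round from the stereocentre, they are C2, C3, C1, C6, C7 and O8, six atoms in all, and the bond from O8 to C2 closes the ring. C7 and O8 are the ester link of this cyclic ester.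

What lies along the ring? C1-C3 is the one double bond of the ring, with the furan ring at its C1 end and a hydrogen at its C3 end. C6 is a methylene between C1 and the carbonyl carbon C7. C2 stands between C3 and O8, and it is the one stereocentre of the molecule.

Which bonds change? Two ring bonds break: C6-C7 and C2-O8. C7 and both of its oxygens leave the ring as one molecule. O8-C7 rises to a double bond. C6-C1 rises to a double bond. C3-C2 rises to a double bond. C1-C3 drops to a single bond. No new bond joins two atoms that were unbonded in the reactant.

What is new in the product `[CH2:6]=[C:1](/[CH:3]=[CH:2]\C)c1ccoc1`? It is an open-chain diene with a terminal methylene at C6, and its methyl group on C2 is drawn cis to C1 across the new double bond. C2 is no longer a stereocentre. The second product, `O=[C:7]=[O:8]`, holds C7 and O8.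

B3LYP-D3(BJ)/def2-SVP for energies, geometries and harmonic frequencies alike, an ideal gas at 298.15 K and 1 atm; in this class one molecule passes through the saddle point, and barriers count from the reactant at its lowest located minimum. Added here are the changes in zero-point energy and thermal enthalpy and the entropy term, which is minus the temperature times the change in entropy. 40.6 kcal/mol in electronic energy, 38.3 kcal/mol in free energy: a correction of -2.3 kcal/mol. In the 491 reactions counted for this class the median correction is -2.2 kcal/mol, four in five from -2.9 kcal/mol to -1.4 kcal/mol; here it lies inside that range. A margin of 0.8 kcal/mol around the electronic barrier less 2.2 kcal/mol took in at least four in five of these reactions: keep it for a further reaction. For this reaction the median correction gives 38.4 kcal/mol, the computed barrier 38.3 kcal/mol: a gap of 0.1 kcal/mol, inside the margin.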